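`CCC[S@@:2](=[O:7])[S:8][CH3:3]`

What does the group on S2 do to the step that breaks S8-S2 and moves H3 from C3 to O7? The single change between the two structures is that group: propyl in `CCC[S@@:2](=[O:7])[S:8][CH3:3]`, 4-bromophenyl in `[CH3:3][S:8][S@:2](=[O:7])c1ccc(Br)cc1`. The rest of each molecule is alike: S2 carries O7 and S8, and S8 carries the methyl carbon C3. Drawn for the propyl member, the step is `CCC[S@@:2](=[O:7])[S:8][CH3:3]>>CCC[S:2][OH:7].[S:8]=[CH2:3]`. H3-O7 forms, H3-C3 and S8-S2 break, S2-O7 drops to a single bond, and C3-S8 rises to a double bond. The varied group stands directly on S2, an atom that loses a bond. Does the barrier respond to this group, and what does each transition state look like?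

For the energies, energies are given in electronic energy at ωB97M-V/def2-TZVP//B3LYP-D3(BJ)/def2-SVP in the gas phase and a barrier is counted from the reactant at its lowest located minimum, unless something else is named. The step has its barrier in each member, and going from the 4-bromophenyl member to the propyl member lowers the barrier in electronic energy above the reactant at its lowest located minimum at ωB97M-V/def2-TZVP//B3LYP-D3(BJ)/def2-SVP in the gas phase by 2.1 kcal/mol, from 29.9 kcal/mol to 27.8 kcal/mol.

Now the two transition states, bond by bond. Here by bond order is meant the Wiberg bond order in the IAO basis, by charge the IAO charge, at B3LYP-D3(BJ)/def2-SVP. Where does each stand on its path? In the calculation, the transition state is central in both members. The group sits on S2, and the bond to ask about next is S8-S2, set against the new bond to H3 in the propyl member: H3-O7 and S8-S2 are about equally far along at the transition state of the propyl member. The transfer of H3 comes next: at the transition state of the propyl member, H3-C3 and H3-O7 are about equally far along. Turning to the other member, H3-O7, H3-C3 and S8-S2 are about equally far along at the transition state of the 4-bromophenyl member. Set side by side, the two members are about the same in the share of its change in bond order that H3-O7 has made, the share of its change in bond order that H3-C3 has made, the share of its change in bond order that S8-S2 has made, the charge on H3, the charge on C3, the charge on S8 and the charge on O7, all at the transition state.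

What of S2 itself, the atom that carries the varied group? The charge on S2 at the transition state of the propyl member, 0.66 e, is more negative than that at the transition state of the 4-bromophenyl member, 0.70 e.

Where does the step end for the two members? The reaction energy in electronic energy between the separate, relaxed molecules of the two sides at ωB97M-V/def2-TZVP//B3LYP-D3(BJ)/def2-SVP in the gas phase for the 4-bromophenyl member, 26.1 kcal/mol, and that for the propyl member, 25.5 kcal/mol, are about the same.

Finally, the two barriers again, this time from the method used for the geometries: the barrier in electronic energy above the reactant at its lowest located minimum at B3LYP-D3(BJ)/def2-SVP in the gas phase for the 4-bromophenyl member, 18.3 kcal/mol, and that for the propyl member, 17.7 kcal/mol, are about the same.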